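`C/[CH:6]=[CH:8]/[CH:2]=[CH2:9].O=C[CH:4]=[CH2:5]`

Let us draw the ring in which the bonds change: C9, C2, C8, C6, C4 and C5, six reacting atoms in a ring at the saddle point, which is exo with the diene s-cis. The diene is `C/[CH:6]=[CH:8]/[CH:2]=[CH2:9]`, with its methyl group on C6, and its partner is `O=C[CH:4]=[CH2:5]`, with the aldehyde group on C4. Reading the product `C[C@H:6]1[CH:8]=[CH:2][CH2:9][CH2:5][C@@H:4]1C=O` against them, two bonds form: C9-C5 forms between the two methylene ends, and C6-C4 forms between the two substituted carbons. Within the diene, C9-C2 drops to a single bond, C8-C6 drops to a single bond, and C2-C8 rises to a double bond. In the partner, C5-C4 drops to a single bond. The product as drawn is a cyclohexene that carries the methyl group and the aldehyde group on neighbouring carbons.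

Now we need an energy, and we fix our convention before we write one down: the level is B3LYP-D3(BJ)/def2-SVP in the gas phase and the energies are given in electronic energy, unless something else is named; a barrier is counted from the separated molecules. The saddle point and the minima on both sides were optimised there, and every other level we bring in is a single point on those geometries.

What do we want to know? How high is the climb from the two separate molecules to this saddle point at the geometry's own level? What does each of the other levels say of the same climb? And by how much does each of them differ from the geometry's own level?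

We start with the barriers, going along the board from one level to the next: on the geometries optimised at B3LYP-D3(BJ)/def2-SVP, the saddle point's and those of the minima on both sides, the barrier in electronic energy above the separated molecules in the gas phase comes to 9.9 kcal/mol at B3LYP-D3(BJ)/def2-SVP, 18.7 kcal/mol at B3LYP/def2-SVP, 13.7 kcal/mol at B3LYP-D3(BJ)/def2-TZVP, 10.7 kcal/mol at PBE0-D3(BJ)/def2-TZVP, 17.4 kcal/mol at ωB97M-V/def2-TZVP and 17.2 kcal/mol at ωB97X-D/def2-TZVP.

Now the reaction energies. The geometry's own level yields a reaction energy in electronic energy between the separate, relaxed molecules of the two sides at B3LYP-D3(BJ)/def2-SVP in the gas phase that comes to -42.1 kcal/mol. Beside it we write a reaction energy in electronic energy between the separate, relaxed molecules of the two sides at B3LYP/def2-SVP//B3LYP-D3(BJ)/def2-SVP in the gas phase that comes to -33.4 kcal/mol. Then we have a reaction energy in electronic energy between the separate, relaxed molecules of the two sides at B3LYP-D3(BJ)/def2-TZVP//B3LYP-D3(BJ)/def2-SVP in the gas phase that comes to -33.9 kcal/mol. Below that stands a reaction energy in electronic energy between the separate, relaxed molecules of the two sides at PBE0-D3(BJ)/def2-TZVP//B3LYP-D3(BJ)/def2-SVP in the gas phase that comes to -45.6 kcal/mol. We continue with a reaction energy in electronic energy between the separate, relaxed molecules of the two sides at ωB97M-V/def2-TZVP//B3LYP-D3(BJ)/def2-SVP in the gas phase that comes to -43.3 kcal/mol. The column closes with a reaction energy in electronic energy between the separate, relaxed molecules of the two sides at ωB97X-D/def2-TZVP//B3LYP-D3(BJ)/def2-SVP in the gas phase that comes to -42.5 kcal/mol.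

Then we turn to the shifts of the barrier, in the same order of levels. In electronic energy in the gas phase, the change from B3LYP-D3(BJ)/def2-SVP to B3LYP/def2-SVP//B3LYP-D3(BJ)/def2-SVP raises the barrier, counted from the separated molecules, by 8.8 kcal/mol. In electronic energy in the gas phase, the change from B3LYP-D3(BJ)/def2-SVP to B3LYP-D3(BJ)/def2-TZVP//B3LYP-D3(BJ)/def2-SVP raises the barrier, counted from the separated molecules, by 3.8 kcal/mol. In electronic energy in the gas phase, the change from B3LYP-D3(BJ)/def2-SVP to PBE0-D3(BJ)/def2-TZVP//B3LYP-D3(BJ)/def2-SVP moves the barrier, counted from the separated molecules, by 0.8 kcal/mol, which counts as about the same. In electronic energy in the gas phase, the change from B3LYP-D3(BJ)/def2-SVP to ωB97M-V/def2-TZVP//B3LYP-D3(BJ)/def2-SVP raises the barrier, counted from the separated molecules, by 7.5 kcal/mol. In electronic energy in the gas phase, the change from B3LYP-D3(BJ)/def2-SVP to ωB97X-D/def2-TZVP//B3LYP-D3(BJ)/def2-SVP raises the barrier, counted from the separated molecules, by 7.3 kcal/mol.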